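The job in `CO[C:3](C)=[C:8]=O.C1COC(C[CH:6]=[O:4])O1>>CO[C@@:3]1(C)[C:8](=O)[O:4][C@@H:6]1CC1OCCO1` is this: C3-C6 and C8-O4 are new bonds on the product side, C3-C8 drops to a single bond, and C6-O4 drops to a single bond. As drawn, from left to right, this step is a [2+2] cycloaddition of a ketene with a carbonyl compound to a beta-lactone.

No atom leaves: the product holds every atom of both molecules. On the left stands the ketene, and C8 is its carbonyl carbon, double-bonded to C3 as well as to its own oxygen. C3 carries a methoxy group and a methyl group. The other molecule is an aldehyde: C6 carries one hydrogen and a methylene group, and has its double bond to O4. That methylene group links the aldehyde carbon to a cyclic acetal. The acetal is a five-membered ring of three carbons and two oxygens. On the right stands a single molecule with a four-membered ring of three carbons and one oxygen. In it C3 has four single bonds, to the methoxy oxygen, the methyl carbon, C8 and C6. C6 has single bonds to O4, C3, its hydrogen and the methylene group. C3 and C6 are both drawn with a defined configuration. C8 is the carbonyl carbon of the lactone.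

One set of geometries, optimised at B3LYP-D3(BJ)/def2-SVP, serves both levels; each reaction energy is taken between the separate, relaxed molecules of the two sides; the energies are electronic, in the gas phase. This step's reaction energy reads -42.5 kcal/mol at M06-2X/def2-TZVP and -45.0 kcal/mol at ωB97M-V/def2-TZVP: the reaction energy shifts by -2.5 kcal/mol. Among the 383 steps counted for this class, the same change of level shifts the reaction energy by -1.7 kcal/mol in the median, by -2.2 kcal/mol to -1.2 kcal/mol in eight of ten; this step is among those counted and lies under that span. As to a further step of the class, the estimate of the reaction energy at ωB97M-V/def2-TZVP is the value at M06-2X/def2-TZVP less 1.7 kcal/mol, with a margin of 0.5 kcal/mol, that span's farthest reach from its median; such a margin covers the move from one level to the other and says nothing of the error left at the second. On this step: -42.5 kcal/mol less 1.7 kcal/mol gives -44.2 kcal/mol, where ωB97M-V/def2-TZVP gives -45.0 kcal/mol; 0.8 kcal/mol apart, outside the margin.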